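The step as drawn: `C1CC[C@H](CN1c1noc(-c2sc(nc2C)/[NH+:7]=[C:1](/c2ccc(F)cc2)C)n1)O.[c:8]1([nH:5]cc[cH:2]1)C.c1c(OP(=O)(Oc2ccccc2)[O-])cccc1>>s1c(nc(c1-c1nc(N2C[C@H](O)CCC2)no1)C)[NH:7][C@:1](C)([C@H:2]1[C:8](=[NH+:5]C=C1)C)c1ccc(cc1)F.O=P([O-])(Oc1ccccc1)Oc1ccccc1`

The forecaster thought first of a strong nucleophile meeting a strongly electrophilic carbon. It pictured C2 of the pyrrole attacking C1 of the substrate. It reasoned that the cationic charge and the electron-poor thiazole on N7 would make C1 a strong electrophile.

What kind of step is this? In kind, the step is an addition of an indole or pyrrole to an iminium ion, with a phosphate beside both.

Which bonds are involved? In the substrate, C1 is doubly bonded to N7 and carries a methyl group and the fluorophenyl ring. In the product, C1 is singly bonded to N7 and has C2 as its fourth neighbour. C1-C2 forms, C1-N7 becomes single, C2-C8 becomes single, and C8-N5 rises to a double bond. The positive charge is drawn on N7 in the substrate and on N5 in the product.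

How high should the barrier be? The forecaster argued that several things would raise it. It expected the phosphate to bind tightly to the hydrogen on N7 and to make C1 less electrophilic. It thought the aryl group would donate into the cationic centre. It expected the groups on C1 and the methyl group beside C2 to obstruct the attack. It judged attack at C2 to be less favoured than attack at the free alpha position, and it expected the ring to lose its aromatic character. It also reasoned that the charge could migrate through the ion pair with the phosphate moving towards N5, and that this should keep the barrier from climbing.

How long should C1-C2 be at the transition state? The forecaster reasoned that the groups around C1 and C2 would keep the forming bond fairly long.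

Now for the calculation. A neural network potential named OrbMol v2 provided the energies and geometries. In what comes next, gas-phase electronic energy is meant, counted from the path's first minimum, unless noted; at the start of the path the molecules lie together as a single complex.

This step has a barrier of 11.3 kcal/mol. The blind guess of 13.0 kcal/mol for the barrier lies 1.7 kcal/mol over the calculated value. The barrier rests on a single initial conformer.

What separates the two sides? The calculation finds a 5.6 kcal/mol reaction energy, from one end of the path to the other, the products lying together as an ion pair.

How far have the bonds changed at the saddle point? Here, GFN2-xTB supplied the bond orders, of Wiberg's kind. The new bond shows a bond order of 0.36 for C1-C2 at the transition state. Among the other bonds stand a bond order of 1.28 for C1-N7, a bond order of 1.24 for C2-C8 and a bond order of 1.41 for C8-N5.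

And the length of the new bond? The optimised structures have C1-C2 of length 1.60 Å at the product end, beside C1-C2 measuring 2.09 Å at the saddle. The guess of 2.10 Å for C1-C2 is 0.01 Å longer than the calculated value. The potential approximates ωB97M-V with def2-TZVPD. To match DFT on steps of this kind, the energy of the saddle point was raised by four tenths of a kcal/mol.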